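`Fc1ccc([C@@H:6]2[CH2:7][CH:8]=[N:4]2)cc1>>Fc1ccc(/[CH:6]=[N:4]/[CH:8]=[CH2:7])cc1`

`C[Si](C)(C)O[C@H:6]1[CH2:7][CH:8]=[N:4]1>>C[Si](C)(C)O/[CH:6]=[N:4]/[CH:8]=[CH2:7]`

Each of the two reactions drawn here, read from left to right, is a four-electron ring opening of a 1-azetine.

What stays the same in the 4-fluorophenyl member and the trimethylsiloxy member is the ring and its reacting atoms. Each reactant is a four-membered ring of three carbons and one nitrogen, holding one carbon-nitrogen double bond. In both, N4 is double-bonded to C8, C8 carries one hydrogen and is bonded to the methylene carbon C7, and C7 is bonded to C6, which closes the ring through its bond to N4 and carries one hydrogen and the substituent. The bond C7-C6 breaks, and no new bond forms between atoms that were apart. As drawn, C8-N4 drops to a single bond, while N4-C6 and C7-C8 each rise to a double bond. The one group that is changed stands on C6, an atom that loses a bond in the opening: the 4-fluorophenyl member has there a benzene ring, attached through carbon, with fluorine para to that attachment; the trimethylsiloxy member has an oxygen bearing a silicon with three methyl groups. Each product is an open chain running C6, N4, C8, C7, an imine with a vinyl group on nitrogen, and the changed group remains on C6, now the imine carbon.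

The two barriers have the same kind of zero: the reactant at its lowest located minimum; the kind of energy and the medium stay the same throughout: electronic energy, in the gas phase; at 1.0 kcal/mol or less a gap counts as too close to call; both levels use one set of geometries, optimised at B3LYP-D3(BJ)/def2-SVP.

At B3LYP-D3(BJ)/def2-SVP one finds a barrier of 25.5 kcal/mol for the 4-fluorophenyl member and of 20.3 kcal/mol for the trimethylsiloxy member; the gap is 5.2 kcal/mol, and the lower barrier is the trimethylsiloxy member's.

At B3LYP-D3(BJ)/def2-TZVP the calculation gives 24.0 kcal/mol for the 4-fluorophenyl member and 19.6 kcal/mol for the trimethylsiloxy member; the gap is 4.4 kcal/mol, and the lower barrier is the trimethylsiloxy member's.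

The change from B3LYP-D3(BJ)/def2-SVP to B3LYP-D3(BJ)/def2-TZVP moves the 4-fluorophenyl member's barrier by -1.5 kcal/mol and the trimethylsiloxy member's by -0.7 kcal/mol; the gap between the two, counted as the trimethylsiloxy member's barrier less the 4-fluorophenyl member's, changes from -5.2 kcal/mol to -4.4 kcal/mol, by 0.8 kcal/mol.

Across 399 counted pairs of 336 reactions in this class, a barrier's move has a median size of 1.3 kcal/mol, a gap's move one of 0.3 kcal/mol, and eight of ten gaps move by no more than 1.0 kcal/mol; where the gap is called at B3LYP-D3(BJ)/def2-SVP, in 266 pairs, the order holds at B3LYP-D3(BJ)/def2-TZVP in 243, turns in none and is too close to call in 23; this pair is one of those counted.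

Turning to a further pair of the class, the estimate of the gap at B3LYP-D3(BJ)/def2-TZVP is the gap at B3LYP-D3(BJ)/def2-SVP, to within 1.0 kcal/mol in eight cases of ten; against a gap's 0.3 kcal/mol, a barrier's own median move is 1.3 kcal/mol: twice as much or more; these numbers are on the change of level alone, not on how true either level is.

Here the gap moves by 0.8 kcal/mol, which is within the allowance of 1.0 kcal/mol; the pair's order holds: the trimethylsiloxy member has the lower barrier at B3LYP-D3(BJ)/def2-SVP and at B3LYP-D3(BJ)/def2-TZVP.

How often such an estimate holds was counted on some computed cases of the class; for further cases it may hold less often.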